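Start from what sits on the reacting atoms in `[CH:1]#[N+:9][CH2-:6].CO/[CH:4]=[CH:2]/C=O>>CO[C@H:4]1[CH:1]=[N:9][CH2:6][C@@H:2]1C=O`. The three-atom partner is a chain: C1 carries one hydrogen and is drawn triple-bonded to N9, N9 bears the positive formal charge, and C6 at the other end is a methylene carbon with the negative formal charge. Apart from hydrogens, nothing else sits on that chain. The other partner has a carbon-carbon double bond between C4 and C2, drawn trans. C4 carries a methoxy group, attached through its oxygen, and C2 carries a formyl group, attached through its carbonyl carbon. Each of the two alkene carbons also has one hydrogen. Both groups stay in place: the product still shows the methoxy group on C4 and the formyl group on C2.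

Now look at which ends join. In the product C1 is bonded to C4 and C6 to C2, so the methoxy-bearing carbon is joined to the end with the single hydrogen, and the formyl-bearing carbon to the methylene end. Walk around the product ring: C4, C1, N9, C6, C2, back to C4. That makes five ring atoms, four carbons and one nitrogen. Two bonds form in the same step, C1-C4 and C6-C2, and C4-C2 drops to a single bond. The carbon-nitrogen triple bond of the chain is drawn as a double bond in the product, which puts an imine inside the ring, with C1 still carrying its hydrogen. The formal charges on N9 and C6 are gone as drawn, and C6 is now a ring methylene between N9 and C2. C4 and C2 are drawn as stereocentres on neighbouring ring positions. In the transition state linking the two sides, the formyl group is turned s-trans to the reacting C4-C2 double bond.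

No structure was relaxed in a solvent: each number there rests on single points at the gas-phase geometries and is set against the gas phase; energies are electronic, at B3LYP-D3(BJ)/def2-SVP, the barrier counted from the complex of the two partners; 0.5 kcal/mol or less counts as about the same. For this step the calculation finds a barrier of 14.1 kcal/mol in the gas phase. C1 and C6 are the two chain ends that the alkene carbons meet. Acetonitrile lowers the barrier by 2.7 kcal/mol in the conductor-like model and lowers it by 2.8 kcal/mol in SMD. Toluene lowers the barrier by 1.4 kcal/mol in the conductor-like model and lowers it by 1.8 kcal/mol in SMD. Acetonitrile leaves the barrier 1.3 kcal/mol below where toluene leaves it, both in the conductor-like model. The charges are IAO charges. The labelled atoms are C1, N9 and C6 of the chain and C4 and C2 of the alkene; at them C1-C4 and C6-C2 form, C4-C2 drops to a single bond, and N9-C6 stands single as drawn on both sides. Signs aside, the labelled atoms bear 0.22 e less charge at the transition state than at the reactant end of the path. Of every 100 steps computed alike whose labelled atoms bear over 0.10 e less charge, signs aside, at the transition state, acetonitrile in the conductor-like model lowers the barrier in 31, leaves it about the same in 36 and raises it in 33: this step is one of the 31 with the lower barrier; in SMD acetonitrile lowers this step's barrier.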